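Let us put the two molecules on the board and read what sits where. The first is `C[C:7](=[O:4])[CH:10]=[C:9]=[O:2]`: a ketene whose carbon C9 carries the oxygen O2 and is joined to C10, a carbon with one hydrogen. C10 in turn is joined to C7, the carbonyl carbon of an acetyl group, with O4 on it and a methyl group beside it. The second is `C[C:8]#[CH:1]`, propyne: C1 is the end that bears the hydrogen, C8 is the end that bears the methyl group.

The product is `C[c:7]1[o:4][cH:1][c:8](C)[c:9](=[O:2])[cH:10]1`, a six-membered ring with one oxygen in it and the carbonyl group of C9 and O2 still outside the ring. Reading around it, we see what has to happen. O4-C1 forms and C9-C8 forms, so the hydrogen-bearing end of the alkyne goes to the acetyl oxygen and the methyl-bearing end goes to the ketene carbon. Within the chain, O4-C7 drops to a single bond, C7-C10 rises to a double bond, and C10-C9 drops to a single bond. The triple bond of the alkyne ends as a double bond of the ring.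

How high is the saddle point of this step, and how does the number depend on the level at which we evaluate it? Before we write any energy, we fix our convention: barriers are counted from the separated molecules; unless something else is named they are given in electronic energy, in the gas phase, at B3LYP-D3(BJ)/def2-SVP. All stationary points were optimised there, and the other levels are single points on those structures.

For the barrier we write one line on the board: the barrier in electronic energy above the separated molecules in the gas phase, always with the saddle point and the minima on both sides as optimised at B3LYP-D3(BJ)/def2-SVP, comes to 16.5 kcal/mol at B3LYP-D3(BJ)/def2-SVP, 21.8 kcal/mol at M06-2X/6-31G(d) and 25.0 kcal/mol at ωB97M-V/def2-TZVP.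

Next to it we note what the ring closure gives back. At the geometry's own level we find a -63.1 kcal/mol reaction energy in electronic energy between the separate, relaxed molecules of the two sides at B3LYP-D3(BJ)/def2-SVP in the gas phase. The second level yields a -64.3 kcal/mol reaction energy in electronic energy between the separate, relaxed molecules of the two sides at M06-2X/6-31G(d)//B3LYP-D3(BJ)/def2-SVP in the gas phase. The third yields a -56.4 kcal/mol reaction energy in electronic energy between the separate, relaxed molecules of the two sides at ωB97M-V/def2-TZVP//B3LYP-D3(BJ)/def2-SVP in the gas phase.

Now the shifts of the barrier, in the same order of levels. We note that going from B3LYP-D3(BJ)/def2-SVP to M06-2X/6-31G(d)//B3LYP-D3(BJ)/def2-SVP, in electronic energy in the gas phase, raises the barrier, counted from the separated molecules, by 5.3 kcal/mol. For the remaining level, going from B3LYP-D3(BJ)/def2-SVP to ωB97M-V/def2-TZVP//B3LYP-D3(BJ)/def2-SVP, in electronic energy in the gas phase, raises the barrier, counted from the separated molecules, by 8.5 kcal/mol.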